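`O=c1o[cH:2][cH:8][cH:4][c:3]1F.CC(C)(C)[C:6]#[CH:7]>>CC(C)(C)[C:6]1=[CH:7][C@@H:2]2OC(=O)[C@@:3]1(F)[CH:4]=[CH:8]2`

`O=c1o[cH:2][cH:8][cH:4][c:3]1Cl.CC(C)(C)[C:6]#[CH:7]>>CC(C)(C)[C:6]1=[CH:7][C@@H:2]2OC(=O)[C@@:3]1(Cl)[CH:4]=[CH:8]2`

One class holds both reactions shown: taken from left to right as drawn, either one is a Diels-Alder reaction of a 2-pyrone with an alkyne.

Both reactions share one partner, the alkyne whose C6 bears a tert-butyl group and whose C7 bears a hydrogen, and both share the pyrone skeleton with its ring oxygen and carbonyl group. On the left-hand side of the fluoro member and of the chloro member stand two separate molecules, the pyrone and the alkyne; on the right-hand side stands one bridged bicyclic lactone. The right-hand side has two bonds that the left-hand side lacks: C3-C6 and C2-C7, which join the two alkyne carbons to the pyrone ring. Within the ring, C3-C4 and C8-C2 each drop to a single bond and C4-C8 rises to a double bond. C6-C7, a triple bond on the left-hand side, is a double bond on the right-hand side. No connection between these labelled atoms is gone. The one group that is changed is the halogen: fluorine in the fluoro member, chlorine in the chloro member. It sits on C3 on each side, directly on an atom whose bonds change. On the left-hand side C3 is a ring carbon beside the carbonyl carbon; on the right-hand side it is a bridgehead bonded to the halogen, the carbonyl carbon, C4 and C6.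

Right-hand side less left-hand side, taken between the separate, relaxed molecules of the two sides: that is either member's reaction energy; in the solvent model no structure is relaxed again: reactants and products stand as optimised in the gas phase; two reaction energies within 1.0 kcal/mol of each other are too close to call; otherwise the more negative one is named as the lower; what is compared throughout is the electronic reaction energy at B3LYP-D3(BJ)/def2-SVP.

The fluoro member has a reaction energy of -39.2 kcal/mol in the gas phase, the chloro member one of -34.0 kcal/mol: a difference of 5.2 kcal/mol, and the fluoro member lies lower.

The fluoro member's reaction energy in a conductor-like polarizable continuum model of toluene amounts to -38.0 kcal/mol, the chloro member's to -32.8 kcal/mol; the fluoro member's reaction energy is the lower of the two, by 5.2 kcal/mol.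

Run the chloro member's reaction forwards and the fluoro member's backwards, on paper: the energy of that exchange is the chloro member's reaction energy less the fluoro member's.

The fluoro member's reaction energy shifts by +1.2 kcal/mol between the gas phase and the conductor-like model of toluene; the chloro member's shifts by +1.2 kcal/mol: the difference stays at +5.2 kcal/mol, the same to the tenth.

The count for this class covers 533 pairs built from 315 reactions: a reaction energy shifts by 1.1 kcal/mol in the median, a difference by 0.3 kcal/mol (sizes only); eight in ten differences change by 0.5 kcal/mol at most; of 414 pairs with a lower member in the gas phase, that member is still the lower in the conductor-like model of toluene in 395, the other one in none, and the call is too close in 19; that count includes this pair.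

If the pair is a new one of this class, carry the difference in the gas phase over unchanged; eight times out of ten the difference in the conductor-like model of toluene lies within 0.5 kcal/mol of that; of the 414 ranked pairs the ranking survives in 395; for a single reaction energy the median shift is 1.1 kcal/mol, two times the difference's 0.3 kcal/mol or more; what is measured is the change of medium, not the error of the continuum model.

In this pair the difference is the same to the tenth at both settings, within the rule's 0.5 kcal/mol; the ranking is the same both times: the fluoro member lies lower in the gas phase and in the conductor-like model of toluene.

How often such an estimate holds was counted on some computed cases of the class; for further cases it may hold less often.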